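A: Read the chain in `C/[CH:4]=[N:1]\[C:2](O)=[C:8](/C)O` as drawn. C4 carries a methyl group and a hydrogen and is doubly bonded to N1. N1 is singly bonded to C2, which bears a hydroxyl group. C2 is doubly bonded to C8, and C8 holds a methyl group and a second hydroxyl group.

B: Then C4 and C8 are the two ends of a chain of four atoms. What joins them?

A: C8-C4 forms, and the product is `C[CH:4]1[N:1]=[C:2](O)[C:8]1(C)O`. The drawn product has a ring of four atoms.

B: And the bonds along the chain?

A: C2-C8 drops to a single bond. C2-N1 rises to a double bond. C4-N1 drops to a single bond.

B: So C8 ends up with four single bonds, to its methyl group, its hydroxyl group, C2 and C4. What is the shape at the top of the path?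

A: At the saddle point the reacting atoms form a ring of four atoms. The saddle point and the minima on both sides of it were optimised at B3LYP-D3(BJ)/def2-SVP in the gas phase, and every other level is a single point on those structures.

B: Before any energy, state the convention.

A: Here it is: unless something else is named, an energy here is an electronic energy at B3LYP-D3(BJ)/def2-SVP in the gas phase, and a barrier is counted from the minimum at the reactant end of the path.

B: How much does the barrier of this ring closure depend on the level that is named with it? Which way does each change of level move it?

A: Take the same method without its dispersion term to start with: in electronic energy in the gas phase, the change from B3LYP-D3(BJ)/def2-SVP to B3LYP/def2-SVP//B3LYP-D3(BJ)/def2-SVP moves the barrier, counted from the minimum at the reactant end of the path, by 0.1 kcal/mol, which counts as about the same.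

B: And the other level, with its other basis set?

A: For that one, in electronic energy in the gas phase, the change from B3LYP-D3(BJ)/def2-SVP to ωB97M-V/def2-TZVP//B3LYP-D3(BJ)/def2-SVP moves the barrier, counted from the minimum at the reactant end of the path, by 0.4 kcal/mol, which counts as about the same.

B: Now the heights themselves, in the same order of levels.

A: For this closure of C8-C4, keeping the structures of the saddle point and of the minima on both sides as B3LYP-D3(BJ)/def2-SVP gave them, the barrier in electronic energy above the minimum at the reactant end of the path in the gas phase is 35.5 kcal/mol at B3LYP-D3(BJ)/def2-SVP, 35.5 kcal/mol at B3LYP/def2-SVP and 35.1 kcal/mol at ωB97M-V/def2-TZVP.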